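Class, start with the forecaster's first thought on seeing this drawing: `O=[N+]([O-])c1cccc([N:8]=[N+:3]=[N-:9])c1.O=C1NC(=O)[CH:6]=[CH:7]1>>O=C1NC(=O)[C@H:6]2[N:9]=[N:3][N:8](c3cccc([N+](=O)[O-])c3)[C@@H:7]12`. What was it? The forecaster judged that the ring with its two carbonyl groups would pull on the electrons of the azide chain, and that the highest occupied orbital of the azide would feed the lowest unoccupied orbital of the carbon-carbon double bond.

The step drawn here, read from left to right, is a 1,3-dipolar cycloaddition of an azide to an alkene. Partner A is `[N-:9]=[N+:3]=[N:8]c1cccc([N+](=O)[O-])c1`, which bears N3, N8 and N9, and partner B is `O=C1[CH:7]=[CH:6]C(=O)N1`, which bears C6 and C7.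

Read the drawing with me before going on. N8 carries the aryl ring with its nitro group, N9 is the free end of the chain, and N3 sits between them. C6 and C7 are the two doubly bonded carbons of the five-membered ring of partner B, and each of them is joined to one carbonyl carbon of that ring. You can see that two bonds form, N8-C7 and N9-C6, and these close a new five-membered ring. N8-N3 drops to a single bond and C7-C6 drops to a single bond.

What barrier comes out of such a reading? The forecaster reasoned that the nitro group would make this azide a weaker donor than a plain phenyl azide. It expected a somewhat higher barrier than for an electron-rich aryl azide. It also expected the reactive cyclic alkene to restrain the climb.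

And the two new bonds? The forecaster mistakenly argued that N9 would carry the larger coefficient in the donor orbital of the azide, when in fact the substituted nitrogen, N8, does. It reasoned that N9-C6 should therefore be the shorter bond at the transition state. N8 with its aryl group should trail, with a longer N8-C7. The forecaster expected the symmetric alkene to restrain that difference.

What about the look of the transition state? The forecaster pictured both forming bonds still stretched relative to their final lengths, and it concluded that the transition state would be early.

Turn now to the calculation, and ask how high the climb is. Energies are given in electronic energy at ωB97M-V/def2-TZVP//B3LYP-D3(BJ)/def2-SVP in the gas phase and a barrier is counted from the separated molecules, unless something else is named. The barrier in electronic energy above the separated molecules in the gas phase, always with the saddle point and the minima on both sides as optimised at B3LYP-D3(BJ)/def2-SVP, comes to 9.4 kcal/mol at B3LYP-D3(BJ)/def2-SVP, 13.1 kcal/mol at PBE0-D3(BJ)/def2-TZVP, 13.2 kcal/mol at ωB97X-D/def2-SVP, 18.4 kcal/mol at ωB97X-D/def2-TZVP and 16.2 kcal/mol at ωB97M-V/def2-TZVP. The blind forecast of 18.0 kcal/mol for the barrier in electronic energy above the separated molecules at ωB97M-V/def2-TZVP//B3LYP-D3(BJ)/def2-SVP in the gas phase proved 1.8 kcal/mol too high, which counts as a hit.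

Where does the step end? Between its two sides the calculation places a -28.5 kcal/mol reaction energy between the separate, relaxed molecules of the two sides, in electronic energy at ωB97M-V/def2-TZVP//B3LYP-D3(BJ)/def2-SVP in the gas phase.

Now go to the saddle point itself, which has a single imaginary frequency of 379i cm-1. Look at one forming bond there, and you find an N8-C7 distance of 2.07 Å at the transition state. The forecast of 2.35 Å for N8-C7 proved 0.28 Å too long. The other forming bond shows an N9-C6 distance of 2.14 Å. The forecast of 2.15 Å for N9-C6 proved 0.01 Å too long, which counts as a hit. N8-C7 at the transition state, 2.07 Å, is shorter than N9-C6, 2.14 Å. The forecast that N9-C6 would be the shorter bond does not hold. For scale, the optimised product has an N8-C7 distance of 1.46 Å at the product end of the path and an N9-C6 distance of 1.48 Å.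

What does it cost to bend each partner into that shape? The electronic distortion energy of partner B at B3LYP-D3(BJ)/def2-SVP in the gas phase, 7.5 kcal/mol, is smaller than that of partner A, 21.2 kcal/mol. Once bent, the pair meets with an electronic interaction energy of -19.2 kcal/mol between the two distorted partners at the transition state at B3LYP-D3(BJ)/def2-SVP in the gas phase.

How far have the bonds come? Charges are IAO charges and bond orders are Wiberg bond orders in the IAO basis, at B3LYP-D3(BJ)/def2-SVP. The forming bonds show N8-C7 with a bond order of 0.35 at the transition state and N9-C6 with a bond order of 0.36. In the old framework you read N8-N3 with a bond order of 1.39, C7-C6 with a bond order of 1.46 and N9-N3 with a bond order of 2.11. The two forming bonds have made 36% of their change in bond order on average, with a synchronicity of 1.00 at the transition state. The path runs in one stage. The blind forecast that the transition state would be early holds: the transition state is early.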